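Look at the reaction on the board: `O=S(c1ccc(cc1)CNC(c1nc(OCC)c(c(c1)N)/C=C/[C:3]#[CH:2])=O)(=O)C.c1c(ccc(c1)F)C[N:5]=[N+:4]=[N-:1]>>O=S(C)(c1ccc(cc1)CNC(=O)c1cc(N)c(c(n1)OCC)/C=C/[c:3]1[n:5](Cc2ccc(F)cc2)[n:4][n:1][cH:2]1)=O`. C2-N1 has to form, and C3-N5 has to form. Does anything have to break? As drawn, nothing is cut: C2-C3, the triple bond of the substrate, and N5-N4 and N4-N1, the double bonds of the azide, all keep their atoms joined, and all three stand in the new ring of the product. The reaction is a cycloaddition of an azide to a terminal alkyne that gives the 1,5-triazole.

What sits on the reacting atoms? C2 carries one hydrogen. C3 carries the alkenyl chain that links it to the pyridine ring, and that ring bears the amino group, the ethoxy group and the amide with its methylsulfonyl-substituted benzyl group. In the azide, N5 carries the fluorobenzyl methylene, N1 is the terminal nitrogen with the formal negative charge, and N4, between them, has the formal positive charge. Which atom meets which? The labels tell you: N1 goes to C2, the carbon with the hydrogen, and N5 goes to C3, the carbon with the chain. A neural network potential named OrbMol v2 produced both energies and geometries. The potential imitates ωB97M-V/def2-TZVPD. Geometries and energies both carry a correction from a small network taught on similar steps at the potential's target DFT level.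

How long are the new bonds at the transition state? C2-N1 at the saddle point, 2.09 Å, is shorter than C3-N5, 2.18 Å. For comparison, the new ring has C2-N1 of length 1.36 Å at the path's end and C3-N5 measuring 1.36 Å in the path's last minimum.

Now a word on the bonding: charges and Wiberg bond orders are from GFN2-xTB. Back at the saddle point, the new bonds show C2-N1 with a bond order of 0.32 in the transition state and C3-N5 with a bond order of 0.23. And the bonds of the reactants? There you find C2-C3 with a bond order of 2.49 at the saddle, N5-N4 with a bond order of 1.47 and N4-N1 with a bond order of 2.05.

Which partner hands over charge? The substrate has given up electron density at the saddle point. In turn, the fluorobenzyl azide has taken up electron density at the transition state.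

How high is the climb? Gas-phase electronic energy is meant, counted from the two partners' complex. The calculation gives this step a barrier of 25.5 kcal/mol. And where does the step finish? For the product, the calculation returns a -62.8 kcal/mol reaction energy between the two end minima. Just one starting arrangement and conformer of the partners was followed.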